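How close can somebody get to this reaction from the drawn structures alone?

Let us take it patiently, beginning with what the forecaster could see and what it could not. The forecaster could see the structures, the bonds that change, the level, the medium and what was asked; it could see no number of the calculation.

Here is the reaction as drawn: `C[N-:4][N+:7]#[C:3]C(F)(F)F.C1CC([CH:9]=[CH2:8])C1>>C[N:4]1[N:7]=[C:3](C(F)(F)F)[CH2:8][C@H:9]1C1CCC1`. As drawn, from left to right, this step is a 1,3-dipolar cycloaddition of a nitrile imine to an alkene. Partner A is `C[N-:4][N+:7]#[C:3]C(F)(F)F`, which bears C3, N4 and N7, and partner B is `[CH2:8]=[CH:9]C1CCC1`, which bears C8 and C9.

Read partner A from left to right: a methyl group on N4, then N7, then C3, which carries the trifluoromethyl group. Partner B has a vinyl group on a four-membered ring. C9 is the carbon bonded to that ring, and C8 is the methylene end. Two bonds must form, C3-C8 and N4-C9, and the drawn product holds a ring of five atoms: C3, C8, C9, N4 and N7. C8-C9 drops to a single bond, and C3-N7 drops from a triple to a double bond. The methyl group stays on N4, the trifluoromethyl group stays on C3, and the cyclobutyl group ends up on C9.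

From there the forecaster began on the height of the barrier. The forecaster judged the dipole to be reactive. It expected the trifluoromethyl group to pull the barrier down somewhat, and it expected the unactivated alkene to push the barrier back up. The forecaster reasoned that the barrier would come from the balance of those two effects.

Next came the geometry. The forecaster expected C3-C8 to be the shorter of the two forming distances. It reasoned that the main orbital interaction would sit there. It expected N4-C9 to stay longer at the substituted carbon C9. The forecaster argued that the step should release much energy, and that the transition state should therefore be early, with long forming bonds.

Now let us turn to the calculation, taking the height of the step to begin with. For the energies, unless something else is named, barriers are counted from the separated molecules and given in electronic energy, in the gas phase, at ωB97M-V/def2-TZVP//B3LYP-D3(BJ)/def2-SVP. The calculation gives a 5.2 kcal/mol barrier at ωB97M-V/def2-TZVP//B3LYP-D3(BJ)/def2-SVP in the gas phase, in electronic energy, above the separated molecules. The blind forecast of 10.5 kcal/mol for the barrier in electronic energy above the separated molecules at ωB97M-V/def2-TZVP//B3LYP-D3(BJ)/def2-SVP in the gas phase came out 5.3 kcal/mol too high.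

The full step comes to a reaction energy of -76.2 kcal/mol at ωB97M-V/def2-TZVP//B3LYP-D3(BJ)/def2-SVP in the gas phase, in electronic energy, between the separate, relaxed molecules of the two sides. What does it cost to bring the partners into shape for reaction? The electronic distortion energy of partner B at B3LYP-D3(BJ)/def2-SVP in the gas phase, 2.6 kcal/mol, is smaller than that of partner A, 10.0 kcal/mol. Opposite those costs stands an electronic interaction energy of -12.3 kcal/mol between the two distorted partners at the transition state at B3LYP-D3(BJ)/def2-SVP in the gas phase.

Now the geometry. The optimised structure has a C3-C8 distance of 2.29 Å at the transition state. The forecast of 2.20 Å for C3-C8 came out 0.09 Å too short, which counts as a hit. The other forming bond shows an N4-C9 distance of 2.61 Å. The forecast of 2.50 Å for N4-C9 came out 0.11 Å too short, which counts as a hit. The finished ring has a C3-C8 distance of 1.51 Å at the product end of the path and an N4-C9 distance of 1.48 Å.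

One definition comes in here: the bond orders are of Wiberg's kind, in the IAO basis and the charges are IAO charges, at B3LYP-D3(BJ)/def2-SVP. The bonds that the partners bring with them show a C3-N7 bond order of 1.96 at the transition state, a C8-C9 bond order of 1.71 and an N4-N7 bond order of 1.56. The two new bonds are described by a synchronicity of 0.77 at the transition state. The path has a single stage.

How far have the forming bonds come? C3-C8 has covered 24% of the way to its product bond order at the transition state, and N4-C9 has covered 15% of the way to its product bond order. On average the two forming bonds stand at 19% of their change in bond order. The blind forecast that the transition state would be early holds: this is an early transition state.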